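`C[C@H:2]1[CH:7]=[CH:4][CH2:8][N:6]=[N:9]1>>C/[CH:2]=[CH:7]/[CH:4]=[CH2:8].[N:6]#[N:9]`

`CC(=O)c1ccc([C@@H:2]2[CH:7]=[CH:4][CH2:8][N:6]=[N:9]2)cc1>>CC(=O)c1ccc(/[CH:2]=[CH:7]/[CH:4]=[CH2:8])cc1.[N:6]#[N:9]`

The pair shown is made of two reactions of a single class: from left to right as drawn, a retro-Diels-Alder loss of dinitrogen from a 3,6-dihydropyridazine to a diene each time.

The two reactions differ in a single place: the group on C2 is a methyl group in the methyl member and a 4-acetylphenyl group in the 4-acetylphenyl member. On the left-hand side of each reaction stands one molecule, built on a six-membered ring of four carbon atoms and two nitrogen atoms. In ring order, the atoms are C2, C7, C4, C8, N6 and N9. On the right-hand side stand two molecules: an open-chain diene with the carbon chain C2, C7, C4, C8, and dinitrogen, made up of N6 and N9. Two bonds break, C2-N9 and C8-N6, and these are the two links between the carbon chain and the nitrogen pair. C2-C7 rises to a double bond, and C4-C8 rises to a double bond. C7-C4 drops to a single bond, and N6-N9 rises to a triple bond. The changed group sits directly on C2, an atom whose bonds change, on both sides: on the left-hand side C2 is the ring carbon bonded to N9, and on the right-hand side it is the end of the diene opposite C8. In the 4-acetylphenyl member, a benzene ring is bonded to C2 through one ring carbon. Its acetyl group stands on the ring carbon opposite that one, further off from the atoms whose bonds change.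

Neither the kind of energy nor the medium changes: each number is an electronic reaction energy in the gas phase; a reaction energy is, for both members, the difference between the separate, relaxed molecules of the two sides, left-hand side subtracted from right-hand side; the four numbers rest on the structures optimised at B3LYP-D3(BJ)/def2-SVP; a difference of 1.0 kcal/mol or less is too close to call; above that, the lower reaction energy is the more negative or less positive one.

The methyl member's reaction energy at B3LYP-D3(BJ)/def2-SVP amounts to -33.0 kcal/mol, the 4-acetylphenyl member's to -38.2 kcal/mol: the 4-acetylphenyl member is lower in reaction energy by 5.2 kcal/mol.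

Taken at B3LYP-D3(BJ)/def2-TZVP, the reaction energy is -38.9 kcal/mol in the methyl member's case and -44.3 kcal/mol in the 4-acetylphenyl member's: the 4-acetylphenyl member is lower in reaction energy by 5.4 kcal/mol.

The difference, the 4-acetylphenyl member's reaction energy less the methyl member's, is itself a reaction energy: that of a formal exchange, the 4-acetylphenyl member's reaction run forwards and the methyl member's run backwards.

As the level changes, the methyl member's reaction energy shifts by -5.9 kcal/mol, the 4-acetylphenyl member's by -6.1 kcal/mol: the difference goes from -5.2 kcal/mol to -5.4 kcal/mol, a change of 0.2 kcal/mol.

In this class, where 315 pairs of 253 reactions are counted, a reaction energy shifts by 6.1 kcal/mol in the median, a difference by 0.3 kcal/mol (sizes only); eight in ten differences change by 0.7 kcal/mol at most; ranking is possible at B3LYP-D3(BJ)/def2-SVP for 240 pairs: at B3LYP-D3(BJ)/def2-TZVP the ranking comes out the same in 224, opposite in none, too close to call in 16; this pair is part of that count.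

Given a further pair from this class, take the difference at B3LYP-D3(BJ)/def2-TZVP to be its value at B3LYP-D3(BJ)/def2-SVP: within 0.7 kcal/mol of that value eight times out of ten; of the 240 ranked pairs the ranking survives in 224; one reaction energy alone shifts by 6.1 kcal/mol in the median, at least double the 0.3 kcal/mol of a difference; the 0.7 kcal/mol reflects how the differences scatter, not how accurate either level is.

Held against that rule, this pair's difference changes by 0.2 kcal/mol, within the rule's 0.7 kcal/mol; at B3LYP-D3(BJ)/def2-SVP as at B3LYP-D3(BJ)/def2-TZVP, the lower reaction energy belongs to the 4-acetylphenyl member.

How often such an estimate holds was counted on some computed cases of the class; for further cases it may hold less often.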